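`CS[C:4](=[S:5])[O:9][c:3]1ccccc1[N+](=O)[O-]>>CS[C:4]([S:5][c:3]1ccccc1[N+](=O)[O-])=[O:9]`

`COc1cccc[c:3]1[O:9][C:4](SC)=[S:5]>>COc1cccc[c:3]1[S:5][C:4](SC)=[O:9]`

Each of the two reactions drawn here, read from left to right, is a 1,3 shift of an aryl group from oxygen to sulfur in O-aryl thiono compounds.

One group separates the two reactants: the nitro member carries a nitro group where the methoxy member carries a methoxy group, and everything else in the two drawings is identical. In both, that group stands on the ring carbon next to C3, beside the reacting ring atom, and is itself no part of the bonds that change. Each reactant is a benzene ring whose C3 is bonded to O9. O9 is bonded in turn to C4, and C4 carries a double bond to S5 and a single bond to a sulfur that bears a methyl group. In both reactions C3-S5 forms and C3-O9 breaks. Within the same four atoms, C4-S5 drops to a single bond and O9-C4 rises to a double bond. Each product has its substituted ring on S5, and C4 stands as a carbonyl carbon, double-bonded to O9 and single-bonded to S5 and to the sulfur with the methyl group.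

The geometries come from the gas phase for both media; either member's barrier starts from the reactant at its lowest located minimum; electronic energy and the level B3LYP-D3(BJ)/def2-SVP apply to every barrier here; gaps of 1.0 kcal/mol or less are left uncalled. The barriers in the gas phase are 36.2 kcal/mol for the nitro member and 41.5 kcal/mol for the methoxy member; between the two lies a gap of 5.3 kcal/mol, the nitro member being the lower. In a conductor-like polarizable continuum model of toluene the calculation gives 36.1 kcal/mol for the nitro member and 41.9 kcal/mol for the methoxy member; the nitro member's is the lower by 5.8 kcal/mol. With the change of medium the nitro member's barrier moves by -0.1 kcal/mol and the methoxy member's by +0.4 kcal/mol; the gap between the two, counted as the methoxy member's barrier less the nitro member's, changes from +5.3 kcal/mol to +5.8 kcal/mol, by 0.5 kcal/mol. For the 43 pairs counted in this class, which 48 reactions make up, 0.1 kcal/mol is the median size of a barrier's move and 0.1 kcal/mol that of a gap's; eight of ten gaps move by 0.2 kcal/mol or less; the order that is called in the gas phase, in 13 pairs, stands in the conductor-like model of toluene in 13, is turned round in none and is too close to call in none; this pair is one of those counted. When a further pair of the class is taken up, carry the gap over from the gas phase to the conductor-like model of toluene unchanged and allow 0.2 kcal/mol, which covers eight cases of ten; a single barrier moves no further here than a gap: 0.1 kcal/mol in the median against 0.1 kcal/mol; these numbers leave aside how near the continuum model comes to the truth. This pair's own move of the gap, 0.5 kcal/mol, lies beyond the 0.2 kcal/mol that covers eight cases of ten; and the order stands: the lower barrier is the nitro member's in the gas phase and in the conductor-like model of toluene.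

How often such an estimate holds was counted on some computed cases of the class; for further cases it may hold less often.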